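Which bonds have to be made and broken in `CC(=O)[N-:2]/[N+:5](C)=[N:9]/C.FC(F)(F)[C:8]#[C:3]C(F)(F)F>>CC(=O)[N:2]1[N:5](C)[N:9](C)[C:8](C(F)(F)F)=[C:3]1C(F)(F)F`? Two bonds form, N9-C8 and N2-C3, and none breaks outright. N9-N5 drops to a single bond, and C8-C3 drops to a double bond. N5-N2 is drawn as a single bond on both sides of the arrow.

What does the nitrogen chain bring to the step? Its three atoms run N2, N5, N9. N2 bears the acetyl group and a formal minus charge. N5 bears a methyl group and a formal plus charge, and N9 bears the other methyl group and is joined to N5 by the double bond. The two ends of the chain are therefore N2 and N9, with N5 bonded to both.

What does the alkyne bring? C8 and C3 are joined by the triple bond, and each bears one trifluoromethyl group. The two carbons carry the same group, so one product is drawn whichever of them meets N9.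

What stands at the end of the step? N9-C8 and N2-C3 tie the ends of the chain across the two carbons, so a ring closes. The product as drawn has a ring of five atoms, N2, N5, N9, C8 and C3, with C8-C3 as its one double bond. The acetyl group, the two methyl groups and the two trifluoromethyl groups all stand on that ring, each on the atom that bore it in the reactants. The product as drawn carries no formal charge.

At the saddle point of this step the reacting atoms form a ring of five atoms. How high is that saddle point?

Energies are electronic, at B3LYP-D3(BJ)/def2-SVP; the barrier is counted from the complex of the two partners; each number in a solvent rests on single points at the gas-phase geometries and is set against the gas phase; 0.5 kcal/mol or less counts as about the same. For this step the calculation gives a barrier of 9.7 kcal/mol in the gas phase.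

In the conductor-like model acetonitrile raises the barrier by 1.3 kcal/mol and toluene raises it by 0.7 kcal/mol. In SMD acetonitrile raises the barrier by 1.2 kcal/mol and toluene raises it by 0.6 kcal/mol. The conductor-like model and SMD lie within 0.5 kcal/mol of each other in the barrier, for each solvent.

By charge is meant the IAO charge. The labelled atoms are N2, N5 and N9 of the nitrogen chain and C8 and C3 of the alkyne: at them N9-C8 and N2-C3 form, N9-N5 drops to a single bond, C8-C3 drops to a double bond, and N5-N2 stays drawn as a single bond. The labelled atoms bear 0.15 e less charge, whatever its sign, at the transition state than at the reactant end of the path. Of every 100 steps computed alike whose labelled atoms bear over 0.10 e less charge, signs aside, at the transition state, acetonitrile in the conductor-like model lowers the barrier in 31, leaves it about the same in 35 and raises it in 34: this step is one of the 34 with the higher barrier; in SMD acetonitrile raises this step's barrier.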